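Note to self: read the drawing before any number. As drawn: `CC(=O)OCc1ccc[c:2]([C:5](=O)[N:4]=[N+:8]=[N-:1])c1>>CC(=O)OCc1ccc[c:2]([N:4]=[C:5]=O)c1.[N:8]#[N:1]`. C2 is a ring carbon and carries the carbonyl carbon C5. C5 carries the azide chain through N4, with N8 in the middle and N1 at the end. An acetoxymethyl group sits meta to C2 on the ring. On the product side N4 sits on C2, C5 is the isocyanate carbon, and N8 and N1 stand alone as dinitrogen. So C2-N4 forms, while C2-C5 and N4-N8 break. C5-N4 rises to a double bond, and N8-N1 to a triple bond. The step drawn here, read from left to right, is a Curtius rearrangement.

The forecaster pictured the migration of the ring and the loss of dinitrogen in one transition state. It reasoned that the aryl ring should donate electron density to N4 as N4-N8 stretches. The meta substituent was thought to be too remote to speed or slow the migration against a plain phenyl. The forecaster inferred the height of the barrier from the gentle heating that such a rearrangement should need. For the overall energy, the forecaster reasoned that the dinitrogen triple bond and the stable isocyanate should make the step strongly favourable.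

Now for numbers: the level is ωB97M-V/def2-TZVP//B3LYP-D3(BJ)/def2-SVP in the gas phase and the energies are given in electronic energy, unless something else is named; a barrier is counted from the reactant at its lowest located minimum. The calculation places the saddle point at a barrier of 31.8 kcal/mol in electronic energy above the reactant at its lowest located minimum at ωB97M-V/def2-TZVP//B3LYP-D3(BJ)/def2-SVP in the gas phase. On the height of this climb, the blind forecast of 28.0 kcal/mol for the barrier in electronic energy above the reactant at its lowest located minimum at ωB97M-V/def2-TZVP//B3LYP-D3(BJ)/def2-SVP in the gas phase lies 3.8 kcal/mol under the calculated value.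

Next, the kinds of energy, for the same saddle point. With zero-point energy included, the step has a barrier of 28.6 kcal/mol in electronic energy with zero-point energy above the reactant at its lowest located minimum at ωB97M-V/def2-TZVP//B3LYP-D3(BJ)/def2-SVP in the gas phase. Enthalpy gives a barrier of 29.2 kcal/mol in enthalpy above the reactant at its lowest located minimum at ωB97M-V/def2-TZVP//B3LYP-D3(BJ)/def2-SVP in the gas phase. The free energy of activation is the gap in free energy between the saddle point and the reactant, the quantity that enters the rate of the step. The harmonic treatment gives a barrier of 26.6 kcal/mol in free energy (harmonic, 1 atm) above the reactant at its lowest located minimum at ωB97M-V/def2-TZVP//B3LYP-D3(BJ)/def2-SVP in the gas phase. Changing the treatment of the low modes and the standard state gives a barrier of 27.5 kcal/mol in free energy (low modes after Grimme, 1 M) above the reactant at its lowest located minimum at ωB97M-V/def2-TZVP//B3LYP-D3(BJ)/def2-SVP in the gas phase.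

Keeping the geometries and changing the method, the barrier in electronic energy above the reactant at its lowest located minimum in the gas phase, always with the saddle point and the minima on both sides as optimised at B3LYP-D3(BJ)/def2-SVP, comes to 41.0 kcal/mol at B3LYP-D3(BJ)/def2-SVP, 34.2 kcal/mol at B3LYP-D3(BJ)/def2-TZVP, 36.1 kcal/mol at M06-2X/def2-TZVP, 39.2 kcal/mol at PBE0-D3(BJ)/def2-TZVP and 31.8 kcal/mol at ωB97M-V/def2-TZVP.

A continuum around the molecule comes last. Here, going from the gas phase to a conductor-like polarizable continuum model of acetonitrile at B3LYP-D3(BJ)/def2-SVP, in electronic energy, lowers the barrier, counted from the reactant at its lowest located minimum, by 2.4 kcal/mol. Then, going from the gas phase to a conductor-like polarizable continuum model of toluene at B3LYP-D3(BJ)/def2-SVP, in electronic energy, lowers the barrier, counted from the reactant at its lowest located minimum, by 1.3 kcal/mol.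

That leaves where the step leads. The path has a reaction energy in electronic energy between the minima at the two ends of the path at ωB97M-V/def2-TZVP//B3LYP-D3(BJ)/def2-SVP in the gas phase that comes to -54.1 kcal/mol. The blind forecast of -36.0 kcal/mol for the reaction energy in electronic energy between the separate, relaxed molecules of the two sides at ωB97M-V/def2-TZVP//B3LYP-D3(BJ)/def2-SVP in the gas phase lies 16.9 kcal/mol over the calculated value.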